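Bonds to make and break in `C[C:6](=[O:5])[C:2](c1ccccn1)=[C:1]=[O:8].C[C:4]#[C:9]C>>C[c:6]1[o:5][c:4](C)[c:9](C)[c:1](=[O:8])[c:2]1-c1ccccn1`: O5-C4 and C1-C9 are the two to make, and nothing has to break outright. Everything else is a change of bond order, so the partners need reading properly.

Left partner: a ketene. C2 is double-bonded to C1, and C1 is double-bonded to O8. C2 also carries a six-membered ring with one nitrogen in it, joined through the carbon next to that nitrogen, and the acetyl carbon C6, which holds a methyl group and the double-bonded oxygen O5. Right partner: an alkyne, C4 and C9 joined by the triple bond, one methyl group on each. The two ends of the alkyne are alike, and swapping the labels C4 and C9 gives the same drawn product.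

The product ring as drawn runs O5, C4, C9, C1, C2, C6 and back to O5: six atoms, one of them oxygen. So the acetyl oxygen ends up on one alkyne carbon and the ketene carbon C1 on the other.

Now the bookkeeping, atom by atom. O5-C6 drops to a single bond, and O5 becomes the ring oxygen with C4 and C6 as neighbours. C2-C1 drops to a single bond. C6-C2 rises to a double bond: drawn single in the ketene, it is a ring double bond in the product, with the methyl group on C6 and the nitrogen-bearing ring on C2. C4-C9 goes from triple to double, and each of its carbons keeps its methyl group. C6 has the same three neighbours on both sides of the arrow: its methyl group, O5 and C2. C1 goes from two neighbours, C2 and O8, to three, with C9 added. O8 stays on C1 as a carbonyl oxygen, across the ring from O5. The nitrogen-bearing ring takes no part in any of these changes as drawn.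

No structure was relaxed in a solvent: each number there rests on single points at the gas-phase geometries and is set against the gas phase; energies are electronic, at B3LYP-D3(BJ)/def2-SVP, the barrier counted from the complex of the two partners; 0.5 kcal/mol or less counts as about the same. The calculation finds a barrier of 21.7 kcal/mol in the gas phase for this step. In acetonitrile the conductor-like model lowers the barrier by 0.6 kcal/mol and SMD lowers it by 0.7 kcal/mol. In toluene the conductor-like model lowers the barrier by 0.3 kcal/mol and SMD lowers it by 0.7 kcal/mol: the first counts as about the same as in the gas phase. Between the two solvents in the conductor-like model the barrier differs by 0.3 kcal/mol, which counts as about the same. By charge is meant the IAO charge. The labelled atoms are O5 and C6 of the acetyl group, C2, C1 and O8 of the ketene unit, and C4 and C9 of the alkyne; O5-C4 and C1-C9 form, O5-C6 and C2-C1 drop to single bonds, C6-C2 rises to a double bond, and C4-C9 goes from triple to double. Signs aside, the labelled atoms bear about as much charge at the transition state as at the reactant end of the path. In every 100 steps computed alike whose labelled atoms bear about as much charge, signs aside, at the transition state, acetonitrile in the conductor-like model lowers the barrier in 46, raises it in 18 and leaves it about the same in 36: this step belongs to the 46 with the lower barrier; in SMD acetonitrile lowers this step's barrier.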